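Read from the drawing, the reactant `C/[N:1]=[CH:4]/[O:7][c:5]1cccc(-c2ncco2)c1` has a methyl group on N1, one hydrogen on C4, and on O7 a benzene ring joined through C5; the product `C[N:1]([CH:4]=[O:7])[c:5]1cccc(-c2ncco2)c1` has N1 bonded to the methyl group, to C4 and to C5, with C4 bearing one hydrogen and O7. As drawn, from left to right, this step is a Chapman rearrangement. The reactant is an aryl formimidate, in which a double bond links N1 to C4 and O7 bridges C4 and C5 by two single bonds. The product is a formamide: C4 and O7 make up its carbonyl group, and N1 is its nitrogen, with no hydrogen on it. The benzene ring holds a second substituent, an oxazole, meta to C5. Both ring carbons next to C5 carry hydrogen. The oxazole is a five-membered ring with one nitrogen and one oxygen, and the carbon between those two heteroatoms is the one bonded to the benzene ring. Reactant and product have the same molecular formula, and neither carries a formal charge. On the product side C5-N1 is the new bond, and C5-O7 is gone. C5 passes from O7 to N1, taking the aryl group with it. O7-C4 rises to a double bond, and C4-N1 drops to a single bond. Each reaction energy is taken between the reactant and the product, each at its lowest located minimum; the geometries come from B3LYP-D3(BJ)/def2-SVP and stay the same at both levels; the comparison is of electronic energies in the gas phase. At B3LYP/def2-SVP this step's reaction energy is -19.9 kcal/mol; at B3LYP-D3(BJ)/def2-SVP it is -21.7 kcal/mol; the shift is -1.8 kcal/mol. In this class, with 151 steps counted, the median shift is -2.4 kcal/mol and eight of ten fall between -3.4 kcal/mol and -1.7 kcal/mol; this step is not among those counted; it lies inside that span. For a further step of this class, the class's rule gives that step's reaction energy at B3LYP-D3(BJ)/def2-SVP as the one at B3LYP/def2-SVP less 2.4 kcal/mol; 1.0 kcal/mol is the margin, as far as that span reaches from the median; it is the shift's spread that the margin measures: how near either level comes to the true value is another matter. On this step: -19.9 kcal/mol less 2.4 kcal/mol gives -22.3 kcal/mol, against -21.7 kcal/mol at B3LYP-D3(BJ)/def2-SVP; the two values lie 0.6 kcal/mol apart, inside the margin; if the 2.4 kcal/mol is left out, the gap comes to 1.8 kcal/mol.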